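`c1(-c2ccc(OC)cc2)[cH:10][c:8](-[c:4]2[c:5]([CH3:6])nn(-c3ccccc3)[c:1]2-[n:3]2cncc2)[c:7]([C:9]#N)c(n1)N`

The part that moves is the bond C4-C8, which joins a pyrazole ring at C4 to a pyridine ring at C8. We put the whole molecule on the board: `c1(-c2ccc(OC)cc2)[cH:10][c:8](-[c:4]2[c:5]([CH3:6])nn(-c3ccccc3)[c:1]2-[n:3]2cncc2)[c:7]([C:9]#N)c(n1)N`

What happens here is the passage of two joined aromatic rings through a common plane. Of the four atoms beside the axis, C5 bears a methyl group, C1 bears an aryl ring, C7 bears a cyano group and C10 bears a hydrogen.

The forecaster judged that the two rings began far from sharing a plane, as the imidazolyl and cyano groups could not lie together comfortably and the methyl pressed against H10, while some conjugation and a possible attraction between the imidazole face and the pyridine ring pulled the angle a little below perpendicular. In the flat form the forecaster saw two contacts: a moderate one between the methyl on C5 and H10, eased by the methyl rotating and the bonds bending apart, and a harder one between the imidazolyl on C1 and the cyano on C7. The forecaster reasoned that this harder contact was softened by the slim, linear cyano group, by the five-membered ring splaying its substituents outward, and by the imidazolyl turning to present its thin edge. That turn seemed limited by the phenyl on the adjacent nitrogen, though the forecaster allowed that this ring could twist as well. The forecaster also pictured the central bond stretching a little and the rings buckling, with regained conjugation offsetting part of the strain. The forecast settled on a moderate barrier, above that of a lightly flanked biaryl and well below that of a fully blocked one.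

Now we turn to the calculation. Energies and geometries were computed with OrbMol v2 (a neural network potential). We begin with the angle between the rings. The twist about C4-C8 reads 7° at the saddle, against about 55° in the form it leaves and about 70° in the form it reaches. For the twist at the start the forecast came to 70°, about 15° too wide. At the transition state the dihedral angle C5-C4-C8-C7 comes to 176°. Next we mark which atoms pass each other. At the transition state C5 faces C10 and C1 faces C7. At the transition state, where C5 meets C10, H6···H10 is down to 1.97 Å. At the saddle point, where C1 meets C7, N3···C9 is down to 2.81 Å. We then check the bond itself and its neighbouring angle. C4-C8 passes from 1.47 Å in the form it leaves to 1.48 Å at the saddle point and to 1.47 Å in the form it reaches. The angle C4-C8-C10 passes from 121° through 117° at the saddle to 121°. The potential was trained to match ωB97M-V with def2-TZVPD. Now we put the energies on the board. Barriers count from the first minimum, as gas-phase electronic energy. We read off a 12.0 kcal/mol barrier. The path started from one starting conformer. The guess for the barrier, 14.0 kcal/mol, proved 2.0 kcal/mol too high. We also write down a return barrier of 10.8 kcal/mol. Counted from the start, the final form is 1.2 kcal/mol higher. A second flat form, C5 beside C7, was left out.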